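The forecaster in this case had the structures before it, along with the bonds that change, the level and the medium. No energy, no length and no bond order of the calculation reached it. What it looked at can be drawn in one line: `C1CC1[C:9]#[N+:6][O-:8].COC[C:5]#[CH:2]>>COC[c:5]1[o:8][n:6][c:9](C2CC2)[cH:2]1`. As drawn, from left to right, this step is a 1,3-dipolar cycloaddition of a nitrile oxide to an alkyne. In the labels used throughout, partner A is `[O-:8][N+:6]#[C:9]C1CC1`, which bears N6, O8 and C9, and partner B is `[CH:2]#[C:5]COC`, which bears C2 and C5.

The drawing alone fixes a good deal. In partner A the cyclopropyl ring stands on C9, C9 is bonded to N6, and N6 is bonded to O8, with the formal positive charge on N6 and the formal negative charge on O8. In partner B the triple bond joins the terminal carbon C2 to C5, and C5 carries the methoxymethyl group. Two bonds form, C9-C2 and O8-C5, and a ring of five atoms closes through C2, C5, O8, N6 and C9. The cyclopropyl ring ends up on C9 and the methoxymethyl group on C5, with C2 keeping its hydrogen between them. The drawing leaves open how high the climb is and what the saddle point looks like.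

The forecaster judged the substituents to be mild. It reasoned that the alkyne was neither activated nor deactivated. It expected the barrier to be governed by the distortion needed to bend the linear reactants toward the geometry of the ring. The forecaster concluded with one figure for the barrier in electronic energy. The forecaster expected C9-C2 to be the shorter of the two forming bonds at the saddle point, since C2 should be the more accessible carbon and the carbon end of partner A should have the larger orbital coefficient. The forecaster thought O8-C5 would be the longer of the pair. The forecaster expected the strongly exothermic closure of the ring to bring an early transition state with long forming bonds and mild bending of the two partners.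

The height of the climb comes first. Unless something else is named, an energy here is an electronic energy at M06-2X/def2-TZVP on geometries from B3LYP-D3(BJ)/def2-SVP in the gas phase, and a barrier is counted from the separated molecules. With the saddle point and the minima on both sides kept as optimised at B3LYP-D3(BJ)/def2-SVP, the barrier in electronic energy above the separated molecules in the gas phase comes to 8.1 kcal/mol at B3LYP-D3(BJ)/def2-SVP, 6.3 kcal/mol at B3LYP-D3(BJ)/6-31G(d), 10.6 kcal/mol at B3LYP-D3(BJ)/def2-TZVP, 11.2 kcal/mol at M06-2X/6-31G(d) and 15.0 kcal/mol at M06-2X/def2-TZVP. The blind forecast of 13.0 kcal/mol for the barrier in electronic energy above the separated molecules at M06-2X/def2-TZVP//B3LYP-D3(BJ)/def2-SVP in the gas phase lies 2.0 kcal/mol under the calculated value and counts as a hit.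

For the step as a whole the calculation has a reaction energy in electronic energy between the separate, relaxed molecules of the two sides at M06-2X/def2-TZVP//B3LYP-D3(BJ)/def2-SVP in the gas phase that comes to -81.3 kcal/mol. The medium can be varied as well. Going from the gas phase to the SMD (solvation model based on density) continuum model of toluene at B3LYP-D3(BJ)/def2-SVP, in electronic energy, raises the barrier, counted from the separated molecules, by 1.5 kcal/mol. Going from the gas phase to the SMD (solvation model based on density) continuum model of acetonitrile at B3LYP-D3(BJ)/def2-SVP, in electronic energy, raises the barrier, counted from the separated molecules, by 1.9 kcal/mol.

The energy of the saddle point can also be taken apart by partner. Deforming each one to its shape there has a price, and the electronic distortion energy of partner A at B3LYP-D3(BJ)/def2-SVP in the gas phase, 16.0 kcal/mol, is larger than that of partner B, 4.9 kcal/mol. Next comes an electronic interaction energy of -12.7 kcal/mol between the two distorted partners at the transition state at B3LYP-D3(BJ)/def2-SVP in the gas phase. Among the frontier orbitals, the gap from the HOMO of partner B to the LUMO of partner A at B3LYP-D3(BJ)/def2-SVP, 7.8 eV, is larger than the gap from the HOMO of partner A to the LUMO of partner B at B3LYP-D3(BJ)/def2-SVP, 7.1 eV.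

The geometry of the saddle point is the next question. The optimised structure has C9-C2 at 2.20 Å at the transition state. The forecast of 2.22 Å for C9-C2 is 0.02 Å longer than the calculated value and counts as a hit. On the oxygen side, the same structure has O8-C5 at 2.38 Å. The forecast of 2.52 Å for O8-C5 is 0.14 Å longer than the calculated value and counts as a hit. The closed ring, for its part, has C9-C2 at 1.43 Å at the product end of the path and O8-C5 at 1.34 Å.

How far have the bonds changed at the saddle point? By bond order is meant the Wiberg bond order in the IAO basis, by charge the IAO charge, at B3LYP-D3(BJ)/def2-SVP. The saddle point carries a C9-C2 bond order of 0.26 at the transition state and an O8-C5 bond order of 0.18. The bonds inside the two partners stand at an N6-O8 bond order of 1.41, a C9-N6 bond order of 2.11 and a C2-C5 bond order of 2.61. The oxygen shows -0.39 e on O8 at the reactant end of the path and -0.34 e on O8 at the transition state. The terminal alkyne carbon shows -0.24 e on C2 at the reactant end of the path and -0.26 e on C2 at the transition state. Along the path the bonds change in one stage. C9-C2 has made 21% of its change in bond order at the transition state, and O8-C5 has made 15% of its change in bond order. On average the two forming bonds stand at 18% of their change in bond order. On the placement of the saddle point along the path, the blind forecast that the transition state would be early holds: the saddle point is early.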